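In `Fc1ccc([C:7]2=[CH:9][C@H:8]3O[C@@H:3]2[CH:2]=[CH:5]3)cc1>>Fc1ccc(-[c:7]2[cH:9][cH:8]o[cH:3]2)cc1.[CH:5]#[CH:2]`, C8-C5 and C3-C2 have to break, and no new bond has to be made. C8-C9 and C7-C3 rise to double bonds, C9-C7 drops to a single bond, and C2-C5 ends as a triple bond. The reactant is a six-membered carbon ring bridged by one oxygen atom, with a fluorophenyl group on one alkene carbon. The product keeps that oxygen in a five-membered ring carrying the fluorophenyl group, and the other two ring carbons leave as a small alkyne.

The step drawn here, read from left to right, is a retro-Diels-Alder loss of an alkyne from a 7-oxanorbornadiene to a furan.

How high is the saddle point above the reactant? What happens to that height when zero-point energy, enthalpy and free energy come in? What do other methods say on the same geometries? How far does a solvent model move it? And where does the step end?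

Before any figure, the ground rules: what follows is electronic energy at ωB97M-V/def2-TZVP on geometries from B3LYP-D3(BJ)/def2-SVP in the gas phase wherever nothing else is named, with each barrier counted from the reactant at its lowest located minimum. On that footing, the step faces a 41.8 kcal/mol barrier in electronic energy above the reactant at its lowest located minimum at ωB97M-V/def2-TZVP//B3LYP-D3(BJ)/def2-SVP in the gas phase.

Zero-point energy is the vibrational energy that a molecule keeps even in its lowest state. Counting it in, the calculation arrives at a 38.6 kcal/mol barrier in electronic energy with zero-point energy above the reactant at its lowest located minimum at ωB97M-V/def2-TZVP//B3LYP-D3(BJ)/def2-SVP in the gas phase. Going from electronic energy to electronic energy with zero-point energy at B3LYP-D3(BJ)/def2-SVP in the gas phase lowers the barrier, counted from the reactant at its lowest located minimum, by 3.2 kcal/mol. Enthalpy is the next kind, and here the step has a 39.2 kcal/mol barrier in enthalpy above the reactant at its lowest located minimum at ωB97M-V/def2-TZVP//B3LYP-D3(BJ)/def2-SVP in the gas phase. Going from electronic energy to enthalpy at B3LYP-D3(BJ)/def2-SVP in the gas phase lowers the barrier, counted from the reactant at its lowest located minimum, by 2.6 kcal/mol. Free energy comes after that, where the step shows a 38.0 kcal/mol barrier in free energy (harmonic, 1 atm) above the reactant at its lowest located minimum at ωB97M-V/def2-TZVP//B3LYP-D3(BJ)/def2-SVP in the gas phase. Going from electronic energy to free energy (harmonic, 1 atm) at B3LYP-D3(BJ)/def2-SVP in the gas phase lowers the barrier, counted from the reactant at its lowest located minimum, by 3.8 kcal/mol. With the low modes handled differently, the step has a 38.0 kcal/mol barrier in free energy (low modes after Grimme, 1 atm) above the reactant at its lowest located minimum at ωB97M-V/def2-TZVP//B3LYP-D3(BJ)/def2-SVP in the gas phase. Switching the standard state brings a 38.0 kcal/mol barrier in free energy (harmonic, 1 M) above the reactant at its lowest located minimum at ωB97M-V/def2-TZVP//B3LYP-D3(BJ)/def2-SVP in the gas phase, and switching both brings a 38.0 kcal/mol barrier in free energy (low modes after Grimme, 1 M) above the reactant at its lowest located minimum at ωB97M-V/def2-TZVP//B3LYP-D3(BJ)/def2-SVP in the gas phase.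

Now the geometries stay put and the method changes: the barrier in electronic energy above the reactant at its lowest located minimum in the gas phase, always with the saddle point and the minima on both sides as optimised at B3LYP-D3(BJ)/def2-SVP, comes to 37.1 kcal/mol at B3LYP-D3(BJ)/def2-SVP, 42.7 kcal/mol at PBE0-D3(BJ)/def2-SVP, 41.5 kcal/mol at PBE0-D3(BJ)/def2-TZVP, 42.4 kcal/mol at ωB97X-D/def2-TZVP and 41.8 kcal/mol at ωB97M-V/def2-TZVP. Each method can then be held against the one that built the structures. Set against B3LYP-D3(BJ)/def2-SVP, PBE0-D3(BJ)/def2-SVP//B3LYP-D3(BJ)/def2-SVP raises the barrier, counted from the reactant at its lowest located minimum, by 5.6 kcal/mol, both in electronic energy in the gas phase. In the same comparison, set against B3LYP-D3(BJ)/def2-SVP, PBE0-D3(BJ)/def2-TZVP//B3LYP-D3(BJ)/def2-SVP raises the barrier, counted from the reactant at its lowest located minimum, by 4.5 kcal/mol, both in electronic energy in the gas phase. Likewise, set against B3LYP-D3(BJ)/def2-SVP, ωB97X-D/def2-TZVP//B3LYP-D3(BJ)/def2-SVP raises the barrier, counted from the reactant at its lowest located minimum, by 5.3 kcal/mol, both in electronic energy in the gas phase.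

Solvent comes last, with two continuum models for each of two solvents. The first solvent gives this pair: going from the gas phase to a conductor-like polarizable continuum model of acetonitrile at B3LYP-D3(BJ)/def2-SVP, in electronic energy, moves the barrier, counted from the reactant at its lowest located minimum, by 0.0 kcal/mol, which counts as about the same, and going from the gas phase to the SMD (solvation model based on density) continuum model of acetonitrile at B3LYP-D3(BJ)/def2-SVP, in electronic energy, raises the barrier, counted from the reactant at its lowest located minimum, by 1.1 kcal/mol. The second solvent gets both models as well: going from the gas phase to a conductor-like polarizable continuum model of toluene at B3LYP-D3(BJ)/def2-SVP, in electronic energy, moves the barrier, counted from the reactant at its lowest located minimum, by 0.0 kcal/mol, which counts as about the same, and going from the gas phase to the SMD (solvation model based on density) continuum model of toluene at B3LYP-D3(BJ)/def2-SVP, in electronic energy, raises the barrier, counted from the reactant at its lowest located minimum, by 1.6 kcal/mol.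

The step ends with a reaction energy of 11.8 kcal/mol in electronic energy between the minima at the two ends of the path at B3LYP-D3(BJ)/def2-SVP in the gas phase. It also has a reaction energy of 13.5 kcal/mol in electronic energy between the minima at the two ends of the path at ωB97M-V/def2-TZVP//B3LYP-D3(BJ)/def2-SVP in the gas phase.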